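`Clc1ccc([C@@H:4]2[CH:6]=[CH:9][CH2:7][N:3]=[N:5]2)cc1>>Clc1ccc(/[CH:4]=[CH:6]/[CH:9]=[CH2:7])cc1.[N:3]#[N:5]`

`C[C@H:4]1[CH:6]=[CH:9][CH2:7][N:3]=[N:5]1>>C/[CH:4]=[CH:6]/[CH:9]=[CH2:7].[N:3]#[N:5]`

As drawn, from left to right, either reaction is a retro-Diels-Alder loss of dinitrogen from a 3,6-dihydropyridazine to a diene.

Both reactions start from the same core: a six-membered ring of four carbons and two neighbouring nitrogens, with one carbon-carbon double bond and one nitrogen-nitrogen double bond. Going round the ring, C4 stands between N5 and C6, C6 and C9 carry the carbon-carbon double bond, and C7 is a methylene between C9 and N3. Two bonds break, C4-N5 and C7-N3, and that releases N3 and N5 as a pair. No bond forms between atoms that were apart. N3-N5 rises to a triple bond, C4-C6 and C9-C7 each rise to a double bond, and C6-C9 drops to a single bond.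

One group differs between the two reactions, the group on C4, which also carries a hydrogen. The 4-chlorophenyl member has a benzene ring there with chlorine in the para position; the methyl member has a methyl group. In both members that group sits directly on C4, an atom that loses a bond. The products are dinitrogen and an open-chain diene with C4, C6, C9 and C7 in a row, C7 as the methylene end and the group still on C4. The C4-C6 double bond is drawn trans. The 4-chlorophenyl member gives the butadiene carrying that aryl group, the methyl member a pentadiene.

Electronic energy and the level B3LYP-D3(BJ)/def2-SVP hold for every barrier here; for either member a barrier is the height above the reactant at its lowest located minimum; gaps of 1.0 kcal/mol or less are left uncalled; the geometries come from the gas phase for both media.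

For the 4-chlorophenyl member the barrier in the gas phase is 5.9 kcal/mol, for the methyl member it is 8.4 kcal/mol; the 4-chlorophenyl member's is the lower by 2.5 kcal/mol.

In a conductor-like polarizable continuum model of acetonitrile one finds a barrier of 6.6 kcal/mol for the 4-chlorophenyl member and of 10.3 kcal/mol for the methyl member: the two lie 3.7 kcal/mol apart, and the 4-chlorophenyl member has the lower barrier.

From the gas phase to the conductor-like model of acetonitrile the 4-chlorophenyl member's barrier moves by +0.7 kcal/mol and the methyl member's by +1.9 kcal/mol; the gap, the methyl member's barrier less the 4-chlorophenyl member's, goes from +2.5 kcal/mol to +3.7 kcal/mol: a move of 1.2 kcal/mol.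

Among 315 counted pairs that 253 reactions of the class form, a gap moves by 0.4 kcal/mol in the median where a barrier moves by 1.9 kcal/mol (sizes alone), and by 0.8 kcal/mol or less in eight pairs of ten; of the 144 pairs whose gap is called in the gas phase, the order is kept in the conductor-like model of acetonitrile by 124, turned round by 1 and too close to call for 19; the count holds this pair too.

As for a further pair of this class, what the gap is in the gas phase serves as the estimate in the conductor-like model of acetonitrile, and 0.8 kcal/mol is what eight of ten keep within; the barriers themselves move at least twice as far: 1.9 kcal/mol in the median against 0.4 kcal/mol; none of these numbers says how accurate the continuum model is.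

This pair's gap moves by 1.2 kcal/mol, beyond the 0.8 kcal/mol that eight of ten keep; the pair's order holds: the 4-chlorophenyl member has the lower barrier in the gas phase and in the conductor-like model of acetonitrile.

How often such an estimate holds was counted on some computed cases of the class; for further cases it may hold less often.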